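`C/[N+:5]([CH2-:4])=[CH:10]/[C:1](C)=[O:6].Cl[C:7]#[CH:8]>>C[N:5]1[CH2:4][CH:8]=[C:7](Cl)[C@@H:10]1[C:1](C)=[O:6]`

`C/[N+:5]([CH2-:4])=[CH:10]/c1ccc([N+](=O)[O-])cc1.Cl[C:7]#[CH:8]>>C[N:5]1[CH2:4][CH:8]=[C:7](Cl)[C@@H:10]1c1ccc([N+](=O)[O-])cc1`

The two reactions drawn here belong to one class: read from left to right, each is a 1,3-dipolar cycloaddition of an azomethine ylide to an alkyne.

Both reactions use the same alkyne and the same ylide core. The alkyne is chloroacetylene: C7 carries the chlorine and C8 carries the hydrogen. In the ylide, N5 carries a methyl group and a formal plus charge, C4 is a methylene end with the formal minus charge, and C10 is a carbon with one hydrogen, double-bonded to N5. Two new carbon-carbon bonds form in each reaction: C4-C8 at one end of the ylide and C10-C7 at the other. No bond breaks outright. The C7-C8 triple bond of the alkyne is a double bond in the product. The carbon-nitrogen double bond of the ylide is a single bond in the product, and the formal charges are gone.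

The one group that is changed stands on C10, an atom that gains a bond. In the acetyl member it is a methyl ketone, joined to C10 through its carbonyl carbon C1, with O6 as the carbonyl oxygen. In the 4-nitrophenyl member it is a benzene ring joined to C10, with a nitro group at the opposite ring position.

Each product is a five-membered ring containing one nitrogen and one carbon-carbon double bond. The chlorine stays on C7, right next to C10, and C10 is now a stereocentre carrying the changed group.

Two barriers that lie 1.0 kcal/mol or less apart count as too close to call; electronic energy and the gas phase apply to every barrier here; either member's barrier starts from the separated molecules; each structure is the one optimised at B3LYP-D3(BJ)/def2-SVP, whatever the level of its energy.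

At M06-2X/def2-TZVP, the acetyl member has a barrier of 6.3 kcal/mol and the 4-nitrophenyl member one of 3.2 kcal/mol: the 4-nitrophenyl member has the lower barrier, by 3.1 kcal/mol.

The acetyl member's barrier stands at 5.7 kcal/mol and the 4-nitrophenyl member's at 2.0 kcal/mol at ωB97M-V/def2-TZVP; the gap is 3.7 kcal/mol, and the lower barrier is the 4-nitrophenyl member's.

Set against M06-2X/def2-TZVP, ωB97M-V/def2-TZVP moves the acetyl member's barrier by -0.6 kcal/mol and the 4-nitrophenyl member's by -1.2 kcal/mol; taken as the 4-nitrophenyl member's barrier less the acetyl member's, the gap is -3.1 kcal/mol at M06-2X/def2-TZVP and -3.7 kcal/mol at ωB97M-V/def2-TZVP, a move of 0.6 kcal/mol.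

Across 120 counted pairs of 121 reactions in this class, the sizes of the moves have these medians: 0.7 kcal/mol for a barrier, 0.2 kcal/mol for a gap; for eight of ten gaps the move is 0.3 kcal/mol or less; the order that is called at M06-2X/def2-TZVP, in 74 pairs, stands at ωB97M-V/def2-TZVP in 67, is turned round in none and is too close to call in 7; this pair is among those counted.

For a further pair of this class, take the gap at M06-2X/def2-TZVP as the estimate of the gap at ωB97M-V/def2-TZVP, usually to within 0.3 kcal/mol; against a gap's 0.2 kcal/mol, a barrier's own median move is 0.7 kcal/mol: twice as much or more; how true either level is lies outside these numbers.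

Worked on this pair: a move of 0.6 kcal/mol, beyond the allowance of 0.3 kcal/mol; the pair's order holds: the 4-nitrophenyl member has the lower barrier at M06-2X/def2-TZVP and at ωB97M-V/def2-TZVP.

How often such an estimate holds was counted on some computed cases of the class; for further cases it may hold less often.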